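A: The forecaster could see the structures, the two bonds that change, and the level and medium of the calculation. It could see no number from that calculation, neither a length nor an energy. The reaction stood before it like this: `COc1cc(N2C(NCCC[C@@H]2C)=O)c2c(ccc[n:7]2)c1.[CH3:5][Br:4]>>C1CCNC(=O)N(c2c3[n+:7](cccc3cc(c2)OC)[CH3:5])[C@H]1C.[Br-:4]`.

B: What can be read off that drawing?

A: The ring nitrogen N7 of the substrate meets the methyl carbon C5 of the bromomethane. N7-C5 forms and C5-Br4 breaks. The product side shows a positive charge on N7 and a bromide anion. What happens here is a substitution of halide by a pyridine-type nitrogen.

B: How did the forecaster picture the transition state?

A: It reasoned that N7 would attack C5 from the back and push bromide out. The forecaster reasoned that two neutral molecules becoming a charge-separated pair would make the transition state costly. It expected charge separation to be well along before the carbon-bromine bond gave way. The carbon-bromine bond should be considerably stretched, and the new bond should stay clearly longer than a finished nitrogen-carbon bond.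

B: And the height of the barrier?

A: The forecaster thought N7 a fairly good nucleophile. It expected the cyclic urea next to the ring fusion to get in the way of the incoming methyl group. The forecaster argued that the polar urea and the large polarisable molecule would pay back part of that cost. It concluded that a net increase would remain over a plain pyridine-type nucleophile.

B: Then the calculation.

A: The structures and energies rest on OrbMol v2, a neural network potential. Throughout, the scale is gas-phase electronic energy, from the separate molecules, except where stated.

B: How large is the barrier?

A: The computation finds a 25.4 kcal/mol barrier. The blind guess of 22.0 kcal/mol for the barrier was 3.4 kcal/mol too low. The path began from a single initial conformer.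

B: What does the saddle point look like around C5?

A: The optimised structure has an angle N7-C5-Br4 of 176° in the transition structure.

B: And the new bond?

A: The same structure shows an N7-C5 distance of 1.93 Å at the transition state. The guess of 2.06 Å for N7-C5 lay 0.13 Å too long. The product shows an N7-C5 separation of 1.48 Å at the path's product end.

B: What about bond orders?

A: Bond orders (Wiberg) and charges are those of GFN2-xTB. The calculation assigns a bond order of 0.41 for N7-C5 at the transition state.

B: And the bond to bromine?

A: The saddle point carries a bond order of 0.51 for C5-Br4. The reactant shows C5-Br4 measuring 1.95 Å at the reactant end, the saddle point C5-Br4 measuring 2.52 Å in the transition structure. The guess of 2.47 Å for C5-Br4 was 0.05 Å too short. The potential approximates ωB97M-V in def2-TZVPD.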